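Look first at what sits on the reacting atoms. The diene `[CH2:5]=[CH:4]/[CH:2]=[CH:3]/OC` carries a methoxy group on C3, while its other terminus, C5, is a plain methylene end. In `[CH2:9]=[C:1](Br)C=O`, C1 bears both a bromine atom and the aldehyde group, and C9 is again a methylene end. What must happen? C5-C9 forms and C3-C1 forms, so a six-membered carbon ring closes to give `CO[C@@H:3]1[CH:2]=[CH:4][CH2:5][CH2:9][C@:1]1(Br)C=O`. Within the diene, C5-C4 drops to a single bond, C2-C3 drops to a single bond, and C4-C2 rises to a double bond. In the other partner, C9-C1 drops to a single bond. At the saddle point the reacting atoms form a ring of six, in the endo shape with the aldehyde carbonyl group s-cis to the C9-C1 double bond.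

How high would you put the climb with no computer at hand? The forecaster reasoned that the methoxy group makes the diene electron-rich and that the aldehyde group makes its partner electron-poor. It thought that the given pairing of the termini is the favourable one for the orbitals, which should keep the barrier low. Against this, the forecaster argued that joining two substituted carbons should add something back. For the reaction energy, the forecaster reasoned that trading two pi bonds for two sigma bonds should release much energy, and it expected the substituted neighbours in the product to trim that release slightly.

Now you need a convention: what follows is electronic energy at ωB97M-V/def2-TZVP on geometries from B3LYP-D3(BJ)/def2-SVP in the gas phase wherever nothing else is named, with each barrier counted from the separated molecules. For the height of the saddle point, the blind forecast of 13.0 kcal/mol for the barrier in electronic energy above the separated molecules at ωB97M-V/def2-TZVP//B3LYP-D3(BJ)/def2-SVP in the gas phase came out 0.5 kcal/mol too high, which counts as a hit. And the energy of the whole step? The blind forecast of -37.0 kcal/mol for the reaction energy in electronic energy between the separate, relaxed molecules of the two sides at ωB97M-V/def2-TZVP//B3LYP-D3(BJ)/def2-SVP in the gas phase came out 6.9 kcal/mol too high.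

That was bare electronic energy, so let us walk through the other kinds. Next on the ladder stands a 14.4 kcal/mol barrier in electronic energy with zero-point energy above the separated molecules at ωB97M-V/def2-TZVP//B3LYP-D3(BJ)/def2-SVP in the gas phase. The enthalpy of activation is the difference in enthalpy, meaning electronic energy with zero-point and thermal terms, between the saddle point and the starting molecules. For this step the calculation gives a 13.8 kcal/mol barrier in enthalpy above the separated molecules at ωB97M-V/def2-TZVP//B3LYP-D3(BJ)/def2-SVP in the gas phase. Then comes the free energy, where you find a 27.5 kcal/mol barrier in free energy (harmonic, 1 atm) above the separated molecules at ωB97M-V/def2-TZVP//B3LYP-D3(BJ)/def2-SVP in the gas phase. Treat the low modes differently and you get a 28.3 kcal/mol barrier in free energy (low modes after Grimme, 1 atm) above the separated molecules at ωB97M-V/def2-TZVP//B3LYP-D3(BJ)/def2-SVP in the gas phase. Change the standard state as well and the same saddle point shows a 26.4 kcal/mol barrier in free energy (low modes after Grimme, 1 M) above the separated molecules at ωB97M-V/def2-TZVP//B3LYP-D3(BJ)/def2-SVP in the gas phase.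

What do other levels say on the same geometries? Set side by side, with the saddle point and the minima on both sides kept as optimised at B3LYP-D3(BJ)/def2-SVP, the barrier in electronic energy above the separated molecules in the gas phase comes to 4.1 kcal/mol at B3LYP-D3(BJ)/def2-SVP, 6.0 kcal/mol at PBE0-D3(BJ)/def2-TZVP, 8.2 kcal/mol at ωB97X-D/def2-SVP and 12.5 kcal/mol at ωB97M-V/def2-TZVP. Last, the medium: going from the gas phase to the SMD (solvation model based on density) continuum model of toluene at B3LYP-D3(BJ)/def2-SVP, in electronic energy, moves the barrier, counted from the separated molecules, by 0.3 kcal/mol, which counts as about the same, and going from the gas phase to the SMD (solvation model based on density) continuum model of acetonitrile at B3LYP-D3(BJ)/def2-SVP, in electronic energy, moves the barrier, counted from the separated molecules, by 0.7 kcal/mol, which counts as about the same.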